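Student: When someone quotes the barrier of this step, which number do they mean?

Tutor: Let's start with the drawing: `O=[C:3]1[C@H:2]2[C@@H](c3ccco3)C[C@H:4]([CH:9]=[CH:6]2)[O:1]1>>O=[C:3]=[O:1].c1coc([C@H]2C[CH:4]=[CH:9][CH:6]=[CH:2]2)c1`. In the reactant, C3 is the carbonyl carbon of an ester group. It is bonded to C2, and its ring oxygen O1 is bonded to C4. That ester group bridges C2 and C4, and the double bond between C6 and C9 joins the same two carbons on the other side. The furyl group sits on the ring carbon next to C2, and a methylene links that carbon to C4. C2-C3 and C4-O1 break. O1-C3 rises to a double bond in the departing carbon dioxide. In the remaining ring, C2-C6 and C9-C4 each rise to a double bond, and C6-C9 drops to a single bond. The step drawn here, read from left to right, is a retro-Diels-Alder loss of carbon dioxide from the bicyclic adduct of a 2-pyrone and an alkene.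

How high should the climb be? The forecaster reasoned that polarized breaking bonds would make the step easier. It thought that the ester group already held the departing fragment in outline. The furyl group was thought to be a spectator. The forecaster judged that trading two sigma bonds for two pi bonds would normally cost energy. It expected the strong second carbonyl bond of carbon dioxide and the conjugation of the new diene to outweigh that cost.

Now for your question, and the convention comes first: unless something else is named, an energy here is an electronic energy at ωB97M-V/def2-TZVP on geometries from B3LYP-D3(BJ)/def2-SVP in the gas phase and a barrier is counted from the reactant at its lowest located minimum. The calculation finds a 39.1 kcal/mol barrier above the reactant at its lowest located minimum, in electronic energy at ωB97M-V/def2-TZVP//B3LYP-D3(BJ)/def2-SVP in the gas phase. On the height of that climb, the blind forecast of 32.0 kcal/mol for the barrier in electronic energy above the reactant at its lowest located minimum at ωB97M-V/def2-TZVP//B3LYP-D3(BJ)/def2-SVP in the gas phase turned out 7.1 kcal/mol too low.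

So one saddle point can carry several numbers. Keep the geometries and change only the method applied to them. On the geometries optimised at B3LYP-D3(BJ)/def2-SVP, the saddle point's and those of the minima on both sides, the barrier in electronic energy above the reactant at its lowest located minimum in the gas phase comes to 32.2 kcal/mol at B3LYP-D3(BJ)/def2-SVP, 32.2 kcal/mol at B3LYP/6-31G(d), 31.7 kcal/mol at B3LYP-D3(BJ)/6-31G(d), 39.1 kcal/mol at M06-2X/6-311+G(d,p) and 39.1 kcal/mol at ωB97M-V/def2-TZVP.

Now take the other levels one at a time, each against the level of the geometries. From B3LYP-D3(BJ)/def2-SVP to B3LYP/6-31G(d)//B3LYP-D3(BJ)/def2-SVP the barrier, counted from the reactant at its lowest located minimum, moves by 0.0 kcal/mol: the two values count as about the same; both barriers are in electronic energy in the gas phase. The next pairing adds the dispersion correction on that same basis: with B3LYP-D3(BJ)/def2-SVP as the reference, B3LYP-D3(BJ)/6-31G(d)//B3LYP-D3(BJ)/def2-SVP moves the barrier, counted from the reactant at its lowest located minimum, by no more than 0.5 kcal/mol, in electronic energy in the gas phase: the two values count as about the same. The third comparison is this: with B3LYP-D3(BJ)/def2-SVP as the reference, M06-2X/6-311+G(d,p)//B3LYP-D3(BJ)/def2-SVP gives a barrier, counted from the reactant at its lowest located minimum, that is 6.9 kcal/mol higher, in electronic energy in the gas phase.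

Last comes the medium, with four continuum treatments in turn. At B3LYP-D3(BJ)/def2-SVP, in electronic energy, a conductor-like polarizable continuum model of acetonitrile in place of the gas phase lowers the barrier, counted from the reactant at its lowest located minimum, by 2.5 kcal/mol. Next, at B3LYP-D3(BJ)/def2-SVP, in electronic energy, the SMD (solvation model based on density) continuum model of acetonitrile in place of the gas phase lowers the barrier, counted from the reactant at its lowest located minimum, by 2.0 kcal/mol. Then comes the second solvent: at B3LYP-D3(BJ)/def2-SVP, in electronic energy, a conductor-like polarizable continuum model of toluene in place of the gas phase lowers the barrier, counted from the reactant at its lowest located minimum, by 1.2 kcal/mol. Its other model completes the set: at B3LYP-D3(BJ)/def2-SVP, in electronic energy, the SMD (solvation model based on density) continuum model of toluene in place of the gas phase moves the barrier, counted from the reactant at its lowest located minimum, by 0.9 kcal/mol: the two values count as about the same.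

And where does the step lead? The path ends at a -6.1 kcal/mol reaction energy between the minima at the two ends of the path, in electronic energy at ωB97M-V/def2-TZVP//B3LYP-D3(BJ)/def2-SVP in the gas phase. The same two minima show a -9.1 kcal/mol reaction energy between the minima at the two ends of the path, in electronic energy at B3LYP-D3(BJ)/def2-SVP in the gas phase. The two sides apart show a -2.4 kcal/mol reaction energy between the separate, relaxed molecules of the two sides, in electronic energy at ωB97M-V/def2-TZVP//B3LYP-D3(BJ)/def2-SVP in the gas phase. The blind forecast of -12.0 kcal/mol for the reaction energy in electronic energy between the separate, relaxed molecules of the two sides at ωB97M-V/def2-TZVP//B3LYP-D3(BJ)/def2-SVP in the gas phase turned out 9.6 kcal/mol too low.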